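What sits at the reacting atoms can be read straight off the drawing: `CO/[CH:3]=[CH:7]/[CH:2]=[CH2:4].C[C:6](C1CC1)=[S:9]>>CO[C@H:3]1[CH:7]=[CH:2][CH2:4][S:9][C@@:6]1(C)C1CC1`. The step drawn here, read from left to right, is a hetero-Diels-Alder reaction of a diene with a thiocarbonyl compound. The diene `CO/[CH:3]=[CH:7]/[CH:2]=[CH2:4]` is an open chain of four carbons, C3, C7, C2 and C4, drawn with double bonds at C3-C7 and C2-C4. Its end C3 carries a methoxy group and one hydrogen, and its other end, C4, is a plain methylene end. In the thiocarbonyl partner `C[C:6](C1CC1)=[S:9]`, C6 carries a methyl group and a cyclopropyl group and is double-bonded to S9, which bears nothing else. Two bonds form: C3-C6 and C4-S9. C6-S9 drops to a single bond, as do C3-C7 and C2-C4, while C7-C2 rises to a double bond. The step is computed through its endo transition state, with cyclopropyl as the reference group, and there the reacting atoms form a ring of six atoms. The product `CO[C@H:3]1[CH:7]=[CH:2][CH2:4][S:9][C@@:6]1(C)C1CC1` has a new sulfur-containing ring, in which C3 bears the methoxy group and C6 bears the methyl and cyclopropyl groups. Barriers from the separated molecules, in electronic energy, in the gas phase, on geometries optimised at B3LYP-D3(BJ)/def2-SVP. From M06-2X/def2-TZVP to ωB97M-V/def2-TZVP this step's barrier goes from 14.9 kcal/mol to 16.1 kcal/mol: by +1.2 kcal/mol. In its class the 148 steps computed alike have a median move of +0.6 kcal/mol; eight of ten moves range from -0.5 kcal/mol to +1.2 kcal/mol: this step lies at the upper edge of that span. The median move of the class, +0.6 kcal/mol, falls short of the allowance in size, so the allowance weighs more; on a next step computed alike the M06-2X/def2-TZVP barrier and the class's median together estimate the barrier that ωB97M-V/def2-TZVP would give, allowance 1.1 kcal/mol: of the steps counted, eight of ten or more bear that out. If nothing is added, this step's barrier at M06-2X/def2-TZVP is 1.2 kcal/mol off the one at ωB97M-V/def2-TZVP; the sum comes to 15.5 kcal/mol with the median, 0.6 kcal/mol away: within the allowance. This step is not among the 148 steps counted.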